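`F[C@@H:7]1[CH:6]=[CH:8][CH:3]=[CH:2]1>>F[C:7]1=[CH:6][CH:8]=[CH:3][CH2:2]1`

`COC(=O)[C@H:7]1[CH:6]=[CH:8][CH:3]=[CH:2]1>>COC(=O)[C:7]1=[CH:6][CH:8]=[CH:3][CH2:2]1`

Each of the two reactions drawn here, read from left to right, is a [1,5]-sigmatropic hydrogen shift.

The fluoro member and the methoxycarbonyl member share one framework: a five-membered carbon ring with two double bonds and one saturated ring carbon. In both reactants, C6-C8 and C3-C2 are the double bonds, and the saturated carbon C7 carries H7. The same changes occur in both reactions: the H7-C7 bond breaks and the H7-C2 bond forms, taking H7 to C2, a direct neighbour of C7 in the ring. C7-C6 and C8-C3 each rise to a double bond, while C6-C8 and C3-C2 each drop to a single bond. One group differs: a fluorine atom in the fluoro member, a methoxycarbonyl group bound through its carbonyl carbon in the methoxycarbonyl member. This group sits directly on C7, the atom that loses H7. Each product is a ring diene with the group on the double-bonded C7 and a methylene carbon at C2.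

The geometries come from B3LYP-D3(BJ)/def2-SVP for both levels; the kind of energy and the medium stay the same throughout: electronic energy, in the gas phase; at 1.0 kcal/mol or less a gap counts as too close to call; either member's barrier starts from the reactant at its lowest located minimum.

At B3LYP-D3(BJ)/def2-SVP, the fluoro member has a barrier of 25.5 kcal/mol and the methoxycarbonyl member one of 21.2 kcal/mol; the gap is 4.3 kcal/mol, and the lower barrier is the methoxycarbonyl member's.

The fluoro member comes to a barrier of 27.1 kcal/mol at ωB97M-V/def2-TZVP, the methoxycarbonyl member to one of 22.5 kcal/mol: the two lie 4.6 kcal/mol apart, and the methoxycarbonyl member has the lower barrier.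

The fluoro member's barrier moves by +1.6 kcal/mol from B3LYP-D3(BJ)/def2-SVP to ωB97M-V/def2-TZVP, the methoxycarbonyl member's by +1.3 kcal/mol; the gap between the two, counted as the methoxycarbonyl member's barrier less the fluoro member's, changes from -4.3 kcal/mol to -4.6 kcal/mol, by 0.3 kcal/mol.

For the 146 pairs counted in this class, which 105 reactions make up, a barrier's move has a median size of 2.5 kcal/mol, a gap's move one of 0.6 kcal/mol, and eight of ten gaps move by no more than 0.9 kcal/mol; 58 of the pairs have a gap that is called at B3LYP-D3(BJ)/def2-SVP: at ωB97M-V/def2-TZVP the order is kept in 43 of these, turned round in none and too close to call in 15; the count holds this pair too.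

As for a further pair of this class, carry the gap over from B3LYP-D3(BJ)/def2-SVP to ωB97M-V/def2-TZVP unchanged and allow 0.9 kcal/mol, which covers eight cases of ten; a barrier by itself moves by 2.5 kcal/mol in the median, at least twice as far as a gap (0.6 kcal/mol); these numbers leave aside how near either level comes to the truth.

This pair's own move of the gap, 0.3 kcal/mol, lies within the 0.9 kcal/mol of eight in ten; the methoxycarbonyl member has the lower barrier at B3LYP-D3(BJ)/def2-SVP and at ωB97M-V/def2-TZVP alike: the order holds.

How often such an estimate holds was counted on some computed cases of the class; for further cases it may hold less often.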